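`C/[CH:1]=[N+:7](/C)[O-:3].CC(=O)[C:4]#[CH:5]`

Bonds to make: C1-C5 forms between the nitrone carbon and the terminal alkyne carbon, and O3-C4 forms between the nitrone oxygen and the internal alkyne carbon. Alongside those, C1-N7 drops to a single bond and C5-C4 drops to a double bond. Nothing breaks as drawn; N7 and O3 stay joined throughout.

Partners, written out. The nitrone is `C/[CH:1]=[N+:7](/C)[O-:3]`: C1 carries one hydrogen and one methyl group and is doubly bonded to N7. N7 carries a formal plus charge, its own methyl group and O3, and O3 carries a formal minus charge. The alkyne is `CC(=O)[C:4]#[CH:5]`, a methyl ketone on a terminal triple bond. C5 is the terminal end and bears a hydrogen; C4 is the other end and bears the acetyl group, joined through its carbonyl carbon. The atoms of the acetyl group carry no labels, and none of its bonds changes as drawn.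

Three reacting atoms come from the nitrone and two from the alkyne. Joined up, they run C1, N7, O3, C4, C5 and back to C1.

The product is `CC(=O)[C:4]1=[CH:5][C@@H:1](C)[N:7](C)[O:3]1`. It holds a five-membered ring of one oxygen, one nitrogen and three carbons, with the oxygen and the nitrogen as neighbours. Going round from O3: N7 keeps its methyl group and is now neutral. C1 keeps its methyl group and its hydrogen and is now a stereocentre, drawn as one configuration. C5 keeps its hydrogen. C4 keeps the acetyl group, which ends up on a doubly bonded ring carbon attached to the ring oxygen, its ketone intact. Both formal charges are gone in the product.

For this reaction's class there is a card, counted over 34 reactions that we computed ourselves; as drawn, each is a 1,3-dipolar cycloaddition of a nitrone to an alkyne, and each has a path that joins its two ends; all of them vary in the group on the nitrone's carbon and in the group on the triple bond. At ωB97M-V/def2-TZVP//B3LYP-D3(BJ)/def2-SVP in the gas phase, all energies are electronic; a barrier counts from the separated molecules. From 8.3 kcal/mol to 14.9 kcal/mol run the middle eight tenths of the card's barriers; the median of all is 10.7 kcal/mol. With each member left out in turn, the median of the others misses its barrier by 1.8 kcal/mol on the mean and comes within two kcal/mol for 65% of them. For this reaction the estimate, the median of the other members, is 10.7 kcal/mol. The calculation gives a barrier of 9.8 kcal/mol. This barrier lies inside the span in which eight of ten of the card's barriers lie. At 0.9 kcal/mol too high, the estimate's miss is smaller than the card's mean error of 1.8 kcal/mol. At the saddle point, C1-C5: between 2.05 Å and 2.23 Å in eight of ten of the card's reactions, 2.17 Å by the card's estimate, 2.06 Å in the calculation; O3-C4: between 2.03 Å and 2.27 Å in eight of ten of the card's reactions, 2.11 Å by the card's estimate, 2.31 Å in the calculation. By how far its bonds have changed, this is an early transition state.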